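`CN(O)[C:8](N)=[O:2].[CH3:7][CH2:4][OH:6]`

On the carbonyl carbon C8 of `CN(O)C(N)=O` sit two nitrogens: an amino group and a nitrogen that bears a methyl group and a hydroxyl group. In the partner `[CH3:7][CH2:4][OH:6]`, the hydroxyl oxygen O6 sits on the methylene carbon C4, and next to C4 stands the methyl carbon C7, which carries H7. The step under discussion is drawn as `CN(O)[C:8](N)=[O:2].[CH3:7][CH2:4][OH:6]>>[CH2:7]=[CH2:4].CN(O)[C:8](N)([OH:2])[OH:6]`. The drawing fixes the bookkeeping. O6-C8 forms and H7-O2 forms, while C7-H7 breaks and C4-O6 breaks. C8-O2 drops to a single bond and C4-C7 rises to a double bond. The atoms H7, C7, C4, O6, C8 and O2 make up the ring of six atoms at the transition state.

From the structures alone, the forecaster reasoned that the alcohol would be split across the carbonyl in a six-centre group transfer. The forecaster argued that the step would bundle two costly events into one. A strong aliphatic carbon-oxygen bond and an unactivated carbon-hydrogen bond would both have to break. In return the step would gain only one new carbon-oxygen bond and one new oxygen-hydrogen bond, on a tetrahedral carbon that would give up its carbonyl character. The two nitrogens on C8 should make it a poorer electrophile, and C7 should gain nothing from conjugation. The forecaster concluded that the barrier would lie above typical pericyclic values. The forecaster also judged that the product would be much less stable than the reactants. A transition state resembling that unstable product should then lie late along the path. On timing, the forecaster pictured the light hydrogen moving first. C7-H7 would stretch and H7-O2 would form with O6 still bound to C4. Only then would C4-O6 give way, with O6 settling onto C8. Such timing should make the path run in two stages through one saddle, with C7-H7 changing earlier than C4-O6.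

Two conventions apply to the numbers below. What follows is electronic energy at B3LYP-D3(BJ)/def2-SVP in the gas phase wherever nothing else is named, with each barrier counted from the complex of the two partners. The bond orders are of Wiberg's kind, in the IAO basis and the charges are IAO charges.

Near the reactant end of the path, the distances to read are those of the four bonds named above. At 2% of the stretch of the path in which the bonds change the electronic energy at B3LYP-D3(BJ)/def2-SVP in the gas phase is 33.1 kcal/mol above the complex of the two partners, with O6-C8 at 2.12 Å (bond order 0.11), H7-O2 at 1.89 Å (0.04), C7-H7 at 1.09 Å (0.91), C4-O6 at 1.43 Å (0.95).

Where does the transition state lie? The transition state lies at 63% of the stretch of the path in which the bonds change. The blind forecast that the transition state would be late does not hold: judged by how far the bond changes have come, the transition state is central.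

How do the four bonds stand at that point? At 63% of the stretch of the path in which the bonds change the electronic energy at B3LYP-D3(BJ)/def2-SVP in the gas phase is 77.2 kcal/mol above the complex of the two partners, with O6-C8 at 1.56 Å (bond order 0.69), H7-O2 at 1.35 Å (0.33), C7-H7 at 1.28 Å (0.52), C4-O6 at 1.91 Å (0.43). The calculation assigns this saddle point a 77.2 kcal/mol barrier in electronic energy above the complex of the two partners at B3LYP-D3(BJ)/def2-SVP in the gas phase, and beside it stands a 77.0 kcal/mol barrier in electronic energy above the complex of the two partners at ωB97M-V/def2-TZVP//B3LYP-D3(BJ)/def2-SVP in the gas phase. The blind forecast of 65.0 kcal/mol for the barrier in electronic energy above the complex of the two partners at B3LYP-D3(BJ)/def2-SVP in the gas phase lies 12.2 kcal/mol under the calculated value.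

Do the four bonds change together or one after the other? O6-C8 reaches half of its change at 47% of the stretch of the path in which the bonds change, and C4-O6 reaches half of its change at 61% of that stretch. C7-H7 reaches half of its change at 64% of that stretch, and H7-O2 reaches half of its change at 66% of that stretch. At the transition state, O6-C8 is further along than H7-O2, and at the transition state, C7-H7 is less advanced than O6-C8. The forecast that the hydrogen would move before O6 settled onto C8 does not hold. The blind forecast that C7-H7 would change before C4-O6 along the path has the numbers leaning against it: they put C4-O6 ahead, though not by enough on every measure for a firm call. As for the form of the path, the forecast that the path would run in two stages does not hold: the path has a single stage.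

The remaining place to look is the far edge of the stretch, at the same four bonds. At 99% of the stretch of the path in which the bonds change the electronic energy at B3LYP-D3(BJ)/def2-SVP in the gas phase is 49.5 kcal/mol above the complex of the two partners, with O6-C8 at 1.41 Å (bond order 0.93), H7-O2 at 0.98 Å (0.77), C7-H7 at 1.82 Å (0.07), C4-O6 at 2.23 Å (0.07). The point at 99% of that stretch is not the path's end: its energy stands 18.4 kcal/mol above the minimum at the product end of the path. The calculation finds a reaction energy of 31.1 kcal/mol in electronic energy between the minima at the two ends of the path at B3LYP-D3(BJ)/def2-SVP in the gas phase.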